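Let me read the drawings. The acetoxy member is `CC(=O)Oc1ccc[c:2]([N:4]=[N+:9]=[N-:7])[n:6]1`. The 3-furyl member is `c1cc(-c2ccoc2)[n:6][c:2]([N:4]=[N+:9]=[N-:7])c1`. Both carry an azide chain on C2. N4 sits on C2, N9 stands in the middle, and N7 is the end atom. N6 is the ring nitrogen beside C2. N7 bonds to N6, so a ring closes. The acetoxy member goes to `CC(=O)Oc1ccc[c:2]2[n:4][n:9][n:7][n:6]12`. The 3-furyl member goes to `c1cc(-c2ccoc2)[n:6]2[n:7][n:9][n:4][c:2]2c1`. Each product has a five-membered ring fused to the six-membered ring. One bond forms, N6-N7, and none breaks.

Now the change. The ring carbon on the other side of N6 carries the varied group. That group is acetoxy in one member and 3-furyl in the other. It stands next to a reacting atom. Everything else is identical.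

What should that do? The forecaster reasoned that the closure depended on the electron density at N6. It reasoned that the ester would tie up the oxygen lone pairs. The forecaster expected the acetoxy group to withdraw density inductively and to make N6 a poorer donor. It expected the remaining oxygen lone pair to repel the arriving N7. The forecaster thought the 3-furyl group would slightly enrich the ring and leave N6 the better nucleophile. It expected the 3-furyl member to have the lower barrier, and it guessed a size for the gap.

What follows is electronic energy at ωB97M-V/def2-TZVP on geometries from B3LYP-D3(BJ)/def2-SVP in the gas phase wherever nothing else is named, with each barrier counted from the reactant at its lowest located minimum. The blind forecast that the 3-furyl member would have the lower barrier holds: the barrier in electronic energy above the reactant at its lowest located minimum at ωB97M-V/def2-TZVP//B3LYP-D3(BJ)/def2-SVP in the gas phase for the 3-furyl member, 19.5 kcal/mol, is lower than that for the acetoxy member, 21.7 kcal/mol. On the size of the gap, the blind forecast of 2.0 kcal/mol for the gap by which the 3-furyl member would lie below the other, both barriers taken in electronic energy above the reactant at its lowest located minimum at ωB97M-V/def2-TZVP//B3LYP-D3(BJ)/def2-SVP in the gas phase, came out 0.2 kcal/mol too small, which counts as a hit.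

I commit to the difference now. Taken from the acetoxy member, the barrier in electronic energy above the reactant at its lowest located minimum at ωB97M-V/def2-TZVP//B3LYP-D3(BJ)/def2-SVP in the gas phase of the acetoxy member lies 2.2 kcal/mol above that of the 3-furyl member. A second pass over the pair: the barrier in electronic energy above the reactant at its lowest located minimum at B3LYP-D3(BJ)/def2-SVP in the gas phase for the 3-furyl member, 19.6 kcal/mol, is lower than that for the acetoxy member, 22.7 kcal/mol.

Now the transition states. N6 is bonded to the carbon that carries the group. The bond I take up is N6-N7. In the optimised structures, N6-N7 at the transition state of the 3-furyl member, 2.00 Å, is longer than that bond at the transition state of the acetoxy member, 1.93 Å. For how far the bonds have come, the bond orders are of Wiberg's kind, in the IAO basis, at B3LYP-D3(BJ)/def2-SVP. I place each member on its path. The transition state of the acetoxy member is central. The transition state of the 3-furyl member is early.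

I take the end of the step next. From reactant to product, the reaction energy in electronic energy between the separate, relaxed molecules of the two sides at ωB97M-V/def2-TZVP//B3LYP-D3(BJ)/def2-SVP in the gas phase for the acetoxy member, -0.5 kcal/mol, is higher than that for the 3-furyl member, -4.7 kcal/mol.

Does the N6-N7 distance at the transition state go along with the barrier here?

In this pair the lower barrier in electronic energy above the reactant at its lowest located minimum at ωB97M-V/def2-TZVP//B3LYP-D3(BJ)/def2-SVP in the gas phase goes with the longer N6-N7 distance at the transition state.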